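In `CCC[NH2+:1][BH3-:7]` the nitrogen N1 carries a propyl group and two hydrogens, H1 among them, and the boron B7 bonded to it carries three hydrogens, H7 among them; N1 has a formal positive charge and B7 a formal negative one. In `COC[CH:9]=[O:5]` the carbonyl carbon C9 holds one hydrogen, is double-bonded to O5, and stands next to a methylene group that bears a methoxy group. The drawn change is `CCC[NH2+:1][BH3-:7].COC[CH:9]=[O:5]>>CCC[NH:1][BH2:7].COC[CH2:9][OH:5]`. Reading the two sides against each other, H1 passes from N1 to O5 and H7 passes from B7 to C9: H1-O5 and H7-C9 form, H1-N1 and B7-H7 break, and C9-O5 drops to a single bond. The step drawn here, read from left to right, is a transfer of two hydrogens from an amine borane to a carbonyl group.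

How high is the saddle point of this step? Is that height one number, or does it change with the kind of energy quoted, and by how much at each change of kind? To start with the bare electronic energy, unless the sentence names something else, read every energy as electronic energy at ωB97M-V/def2-TZVP on geometries from B3LYP-D3(BJ)/def2-SVP in the gas phase and every barrier as measured from the separated molecules. On this footing the calculation assigns the step a 5.1 kcal/mol barrier above the separated molecules, in electronic energy at ωB97M-V/def2-TZVP//B3LYP-D3(BJ)/def2-SVP in the gas phase. Zero-point energy is the next rung of the ladder, and there the step has a 4.9 kcal/mol barrier above the separated molecules, in electronic energy with zero-point energy at ωB97M-V/def2-TZVP//B3LYP-D3(BJ)/def2-SVP in the gas phase. Enthalpy is the rung above it, where the computed value is a 4.1 kcal/mol barrier above the separated molecules, in enthalpy at ωB97M-V/def2-TZVP//B3LYP-D3(BJ)/def2-SVP in the gas phase. Free energy, in its harmonic form, comes next and brings a 16.8 kcal/mol barrier above the separated molecules, in free energy (harmonic, 1 atm) at ωB97M-V/def2-TZVP//B3LYP-D3(BJ)/def2-SVP in the gas phase.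

How are the soft vibrations handled in that last figure, and what does another treatment give? The treatment of low modes after Grimme gives each vibration an entropy between that of a harmonic oscillator and that of a free rotor, closer to the rotor the softer the vibration, while zero-point energy and enthalpy stay harmonic. With this treatment the saddle point carries an 18.1 kcal/mol barrier above the separated molecules, in free energy (low modes after Grimme, 1 atm) at ωB97M-V/def2-TZVP//B3LYP-D3(BJ)/def2-SVP in the gas phase. The standard state remains as the final setting. For the harmonic free energy, the other standard state brings a 14.9 kcal/mol barrier above the separated molecules, in free energy (harmonic, 1 M) at ωB97M-V/def2-TZVP//B3LYP-D3(BJ)/def2-SVP in the gas phase. For the treatment of low modes, the same change brings a 16.2 kcal/mol barrier above the separated molecules, in free energy (low modes after Grimme, 1 M) at ωB97M-V/def2-TZVP//B3LYP-D3(BJ)/def2-SVP in the gas phase.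

Where does the step lead? The step has a -15.6 kcal/mol reaction energy between the minima at the two ends of the path, in electronic energy at ωB97M-V/def2-TZVP//B3LYP-D3(BJ)/def2-SVP in the gas phase. The path shows a -15.5 kcal/mol reaction energy between the minima at the two ends of the path, in electronic energy at B3LYP-D3(BJ)/def2-SVP in the gas phase.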